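I start with the groups on the reacting atoms: `CC[C:9]#[N+:7][C-:4](C)[C:2](C)=[O:5]>>CC[c:9]1[n:7][c:4](C)[c:2](C)[o:5]1`. C9 carries an ethyl group and is triple-bonded to N7, which bears the formal plus charge. C4 bears the formal minus charge and a methyl group. Next to C4 stands C2, with its own methyl group and a double bond to O5. As drawn, from left to right, this step is a ring closure of a C-acyl nitrile ylide to an oxazole.

I read off what must change. The one new bond as drawn is C9-O5. C2-O5 drops to a single bond, and C9-N7 drops from a triple to a double bond. C4-C2 gains double-bond character. The product holds a five-membered ring, with a methyl group on each of two neighbouring carbons and the ethyl group on the third carbon.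

That gives me my questions. How high is the saddle point on the way to C9-O5? What happens to that height when I change the kind of energy? Where does the step end?

I need a convention before I need a number. Here the level is ωB97M-V/def2-TZVP//B3LYP-D3(BJ)/def2-SVP in the gas phase, energies are told in electronic energy and a barrier is measured from the reactant at its lowest located minimum, save where something else is named.

I begin with the bare electronic energy. The saddle point has a 1.5 kcal/mol barrier above the reactant at its lowest located minimum, in electronic energy at ωB97M-V/def2-TZVP//B3LYP-D3(BJ)/def2-SVP in the gas phase.

Now I bring in the zero-point energy. The step then has a 1.2 kcal/mol barrier above the reactant at its lowest located minimum, in electronic energy with zero-point energy at ωB97M-V/def2-TZVP//B3LYP-D3(BJ)/def2-SVP in the gas phase.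

Enthalpy is my next stop. Here I write down a 0.6 kcal/mol barrier above the reactant at its lowest located minimum, in enthalpy at ωB97M-V/def2-TZVP//B3LYP-D3(BJ)/def2-SVP in the gas phase.

Next comes the quantity that enters a rate constant: the work needed, at fixed temperature and pressure, to take a mole of molecules up to the saddle point. With harmonic modes, I note a 2.5 kcal/mol barrier above the reactant at its lowest located minimum, in free energy (harmonic, 1 atm) at ωB97M-V/def2-TZVP//B3LYP-D3(BJ)/def2-SVP in the gas phase.

I move on to the treatment of the low modes. The calculation puts the step at a 2.0 kcal/mol barrier above the reactant at its lowest located minimum, in free energy (low modes after Grimme, 1 atm) at ωB97M-V/def2-TZVP//B3LYP-D3(BJ)/def2-SVP in the gas phase.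

The standard state is the last thing I change. For harmonic modes I get a 2.5 kcal/mol barrier above the reactant at its lowest located minimum, in free energy (harmonic, 1 M) at ωB97M-V/def2-TZVP//B3LYP-D3(BJ)/def2-SVP in the gas phase. For the Grimme treatment I get a 2.0 kcal/mol barrier above the reactant at its lowest located minimum, in free energy (low modes after Grimme, 1 M) at ωB97M-V/def2-TZVP//B3LYP-D3(BJ)/def2-SVP in the gas phase.

What do these changes look like at the level of the geometries? I check two of them. For harmonic free energy, the barrier, counted from the reactant at its lowest located minimum, moves by 1.0 kcal/mol when free energy (harmonic, 1 atm) takes the place of electronic energy at B3LYP-D3(BJ)/def2-SVP in the gas phase: the two values count as about the same. For the Grimme treatment, the barrier, counted from the reactant at its lowest located minimum, moves by 0.5 kcal/mol when free energy (low modes after Grimme, 1 atm) takes the place of electronic energy at B3LYP-D3(BJ)/def2-SVP in the gas phase: the two values count as about the same.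

I turn to where the step leads, the oxazole. The step has a reaction energy that comes to -42.9 kcal/mol between the minima at the two ends of the path, in electronic energy at B3LYP-D3(BJ)/def2-SVP in the gas phase. It also has a reaction energy that comes to -51.3 kcal/mol between the minima at the two ends of the path, in electronic energy at ωB97M-V/def2-TZVP//B3LYP-D3(BJ)/def2-SVP in the gas phase.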